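Which bonds change in the step `O=C1CC[N+:3](=[CH2:2])[N-:7]1.N#CC[CH:8]=[CH2:1]>>N#CC[C@@H:8]1[CH2:2][N:3]2CCC(=O)[N:7]2[CH2:1]1`, and what barrier does it have in two calculations on one set of geometries? The ring molecule on the left is a five-membered ring of N3, N7, a carbonyl carbon and two methylene groups. N7, formally negative, is bonded to that carbonyl carbon and to N3. N3, formally positive, carries C2 as an exocyclic methylene end through a double bond. In the alkene, C1 is a terminal methylene end, and C8 bears one hydrogen and a cyanomethyl group. The step drawn here, read from left to right, is a 1,3-dipolar cycloaddition of an azomethine imine to an alkene. Two bonds form: C2-C8 joins the methylene end of the ring molecule to the substituted alkene carbon, and N7-C1 joins the negative nitrogen to the terminal alkene carbon. C2-N3 drops to a single bond, and C8-C1 drops to a single bond. The product has a new five-membered ring of C8, C2, N3, N7 and C1, which shares the N3-N7 bond with the old ring. N3 and N7 now carry no formal charge, and C8 is a stereocentre bearing the cyanomethyl group. Barriers from the separated molecules, in electronic energy, in the gas phase, on geometries optimised at B3LYP-D3(BJ)/def2-SVP. At B3LYP-D3(BJ)/def2-SVP this step's barrier is 5.5 kcal/mol, at B3LYP-D3(BJ)/def2-TZVP 9.8 kcal/mol: a move by +4.3 kcal/mol. The 339 steps of its class computed alike show +4.9 kcal/mol in the median for that change, eight of ten between +3.8 kcal/mol and +6.1 kcal/mol: this step lies inside that span. The class's median added to the barrier at B3LYP-D3(BJ)/def2-SVP estimates the barrier at B3LYP-D3(BJ)/def2-TZVP for a next step computed alike, 1.2 kcal/mol being the allowance: it held in eight of ten or more of these steps. Taken as it is, this step's barrier at B3LYP-D3(BJ)/def2-SVP misses the one at B3LYP-D3(BJ)/def2-TZVP by 4.3 kcal/mol; the class's median added gives a sum of 10.4 kcal/mol, 0.6 kcal/mol away: within the allowance. The 339 steps counted include this step.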